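I begin with the frontier orbitals of two molecules: partner A is `CO[c:5]1nc[cH:2][n:6][n:4]1`, which bears C2, N4, C5 and N6, and partner B is `[CH:7]#[C:3]Cc1ccc(Br)cc1`, which bears C3 and C7. Partner A has the HOMO of partner A at -6.4 eV at B3LYP-D3(BJ)/def2-SVP and the LUMO of partner A at -2.1 eV at B3LYP-D3(BJ)/def2-SVP. Partner B has the HOMO of partner B at -6.6 eV at B3LYP-D3(BJ)/def2-SVP and the LUMO of partner B at -0.7 eV at B3LYP-D3(BJ)/def2-SVP. Which pairing has the narrower gap? I compare the two crossings: the gap from the HOMO of partner A to the LUMO of partner B at B3LYP-D3(BJ)/def2-SVP, 5.7 eV, is larger than the gap from the HOMO of partner B to the LUMO of partner A at B3LYP-D3(BJ)/def2-SVP, 4.5 eV.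

Now I write out the whole change, left to right: `CO[c:5]1nc[cH:2][n:6][n:4]1.Brc1ccc(C[C:3]#[CH:7])cc1>>CO[c:5]1nc[cH:2][cH:7][c:3]1Cc1ccc(Br)cc1.[N:6]#[N:4]`. As drawn, from left to right, this step is a Diels-Alder reaction of a triazine or pyridazine with an alkyne in which dinitrogen leaves in the same kinetic step. From the saddle point the path followed at this level leads down to the aromatic ring and dinitrogen and passes the bicyclic adduct's geometry without stopping at a minimum.

I read the drawing next. Partner A is a six-membered ring with three nitrogens. A methoxy group sits on C5, and C2 carries a hydrogen. N4 and N6 are neighbours in the ring. Partner B ends in a carbon-carbon triple bond. C7 carries a hydrogen, and C3 carries the methylene group of the bromophenyl arm. Two bonds form: C5-C3 and C2-C7. Two bonds break: C5-N4 and N6-C2. N4 and N6 leave as dinitrogen. That is my bond list, and I stick to it. Three questions stay open. What do these four bonds look like at the saddle point? Which partner gives electrons? How high is the climb?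

I go to the saddle point. It has a single imaginary frequency of 540i cm-1. Its geometry shows lengths of 2.32 Å for C5-C3 and 1.99 Å for C2-C7 and 1.39 Å for C5-N4 and 1.40 Å for N6-C2 at the transition state. Distances need a scale beside them. The bond orders are of Wiberg's kind, in the IAO basis and the charges are IAO charges, at B3LYP-D3(BJ)/def2-SVP. How far has each bond come? For the new bonds, the bond order of C5-C3 at the transition state, 0.26, is smaller than that of C2-C7, 0.44. For the ring bonds to nitrogen, the bond order of C5-N4 at the transition state, 1.18, and that of N6-C2, 1.20, are about the same. Where does this point lie between reactant and product? The transition state is early, and on average the four forming and breaking bonds stand at 20% of their change in bond order at the transition state.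

What is the sequence along the path? Along the path C2-C7 changes before C5-N4, and along the path N6-C2 lags behind C5-C3. I take the two breaking bonds next: along the path N6-C2 and C5-N4 change together. I note the shape of the whole path as well: the path runs in two stages through a single transition state, with no minimum between them.

Back to the electrons. Which way does charge move? Here partner B has given up 0.04 e of charge at the transition state, and partner A has taken up 0.04 e of charge at the transition state.

Now the energies. Energies are given in electronic energy at M06-2X/def2-TZVP//B3LYP-D3(BJ)/def2-SVP in the gas phase and a barrier is counted from the separated molecules, unless something else is named. How high is the climb? The calculation gives a barrier of 24.9 kcal/mol above the separated molecules, in electronic energy at M06-2X/def2-TZVP//B3LYP-D3(BJ)/def2-SVP in the gas phase. Where does the step end? The computed end point is a -99.3 kcal/mol reaction energy between the separate, relaxed molecules of the two sides, in electronic energy at M06-2X/def2-TZVP//B3LYP-D3(BJ)/def2-SVP in the gas phase.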